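The bonds to make and break, by atom label, all sit in this drawing: `O=[CH:9][O:6][CH:1](O)O>>O[C:1](O)=[O:6].O=[CH2:9]`. The steps of one class all share one pattern of changing bonds between the same elements; in this step a carbon-hydrogen bond forms, a carbon-hydrogen bond breaks, a carbon-oxygen bond breaks and a carbon-oxygen single bond becomes a double bond; the members are steps that start from one molecule, taken from two public data sets and computed anew. The class takes in which changing bonds share an atom and leaves out all else in a structure; in size the members go up to 9 non-hydrogen atoms.

Start with the one molecule on the left, a formate ester. O6 is the ester oxygen and links the two carbons. C9 is the formyl carbon: it bears a hydrogen of its own and a double bond to its oxygen, and its third bond runs to O6. C1 is a carbon with four single bonds: to O6, to H1 and to two hydroxyl groups. C1-H1 breaks and C9-H1 forms. C9-O6 breaks, and that parts the molecule in two. C1-O6 rises to a double bond. At the saddle point the reacting atoms C1, O6, C9 and H1 form a ring of four atoms. Two molecules come out. One is carbonic acid, where C1 now bears the double bond to O6 beside its two hydroxyl groups. The other is formaldehyde, where C9 now bears the former H1 beside its original hydrogen and its double-bonded oxygen.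

Both barriers count from the minimum at the reactant end of the path, at B3LYP-D3(BJ)/def2-SVP in the gas phase, with geometries and harmonic frequencies of that level; in this class one molecule passes through the saddle point. A barrier with zero-point energy is the electronic barrier plus the change in the energy that vibrations retain at absolute zero. This step has an electronic barrier of 57.0 kcal/mol; with zero-point energy it stands at 53.8 kcal/mol: a correction of -3.2 kcal/mol. Counted over 63 of the class's steps, the correction has a median of -4.3 kcal/mol; the middle four fifths reach from -5.5 kcal/mol to -3.4 kcal/mol; the step told here lies over that range. To estimate a further step of this class, take 4.3 kcal/mol off its electronic barrier and expect to be within 1.2 kcal/mol, as for at least four in five counted steps. Checked on this step itself: 52.7 kcal/mol from the rule, 53.8 kcal/mol from the calculation, a distance of 1.1 kcal/mol, inside the margin; the margin is the greater distance from the median to an end of the range, so a step past the end nearer the median may still fall inside it.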